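The reactant `O=[S:9]1(=O)[CH2:4][CH:6]=[CH:8][C@H:7]1F` is a five-membered ring in which the sulfur S9, carrying two oxygens, is bonded to the methylene carbon C4 on one side and to C7 on the other. C7 bears one hydrogen and the fluorine, and it is the stereocentre of the ring. Between these two carbons lies the double bond C6-C8, with C6 next to C4 and C8 next to C7. Two bonds must break, C4-S9 and C7-S9, and sulfur dioxide leaves. In the same step C4-C6 rises to a double bond, C8-C7 rises to a double bond and C6-C8 drops to a single bond. The two paths share these changes and differ in the diene they leave: the E-alkene path gives `C=C/C=C/F`, the Z-alkene path gives `C=C/C=C\F`.

The forecaster pictured the fluorine on C7 swinging outward or inward as the ring opened. Inward rotation would bring the fluorine against the oxygens of the departing sulfur dioxide and the hydrogens on C4, and that should raise the barrier. The forecaster argued that inward rotation would also push the fluorine lone pairs into repulsive overlap with the developing pi system. Outward rotation should let those lone pairs donate into the antibonding orbital of the breaking C7-S9 bond. The forecaster reasoned that outward rotation would lead to the E-alkene path. The forecaster expected that the E-alkene path would have the lower barrier and that a clear gap would separate the two paths.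

Unless something else is named, an energy here is an electronic energy at ωB97M-V/def2-TZVP on geometries from B3LYP-D3(BJ)/def2-SVP in the gas phase, and a barrier is counted from the reactant at its lowest located minimum. On the ordering of the two paths, the blind forecast that the E-alkene path would have the lower barrier holds: the barrier in electronic energy above the reactant at its lowest located minimum at ωB97M-V/def2-TZVP//B3LYP-D3(BJ)/def2-SVP in the gas phase on the Z-alkene path, 31.9 kcal/mol, is higher than that on the E-alkene path, 29.2 kcal/mol. As for the size of the separation, the blind forecast of 3.0 kcal/mol for the gap by which the E-alkene path would lie below the other, both barriers taken in electronic energy above the reactant at its lowest located minimum at ωB97M-V/def2-TZVP//B3LYP-D3(BJ)/def2-SVP in the gas phase, came out 0.3 kcal/mol too large, which counts as a hit.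

Next come the geometries of the two saddle points. The bond orders are of Wiberg's kind, in the IAO basis, at B3LYP-D3(BJ)/def2-SVP. The transition state is central in both paths. The optimised structure on the E-alkene path has C4-S9 at 2.14 Å and C7-S9 at 2.42 Å at the E-alkene transition state. On average the two breaking bonds stand at 50% of their change in bond order, and the same structure carries a synchronicity of 0.82 at the E-alkene transition state. The saddle point on the Z-alkene path has C4-S9 at 2.22 Å and C7-S9 at 2.35 Å at the Z-alkene transition state. On average the two breaking bonds stand at 51% of their change in bond order, and this structure carries a synchronicity of 0.94 at the Z-alkene transition state.

With both structures in hand, the overall result can be stated: the E-alkene path is favoured over the Z-alkene path, of the paths computed, and the barrier in electronic energy above the reactant at its lowest located minimum at ωB97M-V/def2-TZVP//B3LYP-D3(BJ)/def2-SVP in the gas phase of the E-alkene path lies 2.7 kcal/mol below that of the Z-alkene path. A second pair of barriers stands beside these: the barrier in electronic energy above the reactant at its lowest located minimum at B3LYP-D3(BJ)/def2-SVP in the gas phase on the Z-alkene path, 17.5 kcal/mol, is higher than that on the E-alkene path, 14.8 kcal/mol. The two dienes, each with its sulfur dioxide, can be set against the reactant as well: the reaction energy in electronic energy between the separate, relaxed molecules of the two sides at ωB97M-V/def2-TZVP//B3LYP-D3(BJ)/def2-SVP in the gas phase on the Z-alkene path, 10.8 kcal/mol, and that on the E-alkene path, 11.2 kcal/mol, are about the same.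

What separates the saddle points themselves? On progress along the two breaking bonds, the mean share of their change in bond order that the two breaking bonds have made at the Z-alkene transition state, 51%, and that at the E-alkene transition state, 50%, are about the same. Synchronicity is the next measure: the synchronicity at the E-alkene transition state, 0.82, is smaller than that at the Z-alkene transition state, 0.94. At the fluorine-bearing end of the ring, C7-S9 at the E-alkene transition state, 2.42 Å, is longer than that bond at the Z-alkene transition state, 2.35 Å.

Does the C4-S9 distance at the transition state go along with the barrier in this pair?

In this pair the lower barrier in electronic energy above the reactant at its lowest located minimum at ωB97M-V/def2-TZVP//B3LYP-D3(BJ)/def2-SVP in the gas phase goes with the shorter C4-S9 distance at the transition state.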